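`[BH3-:6][NH3+:7].CC[C:5](C(F)(F)F)=[O:1]>>[BH2:6][NH2:7].CC[C@@H:5](C(F)(F)F)[OH:1]`

`[BH3-:6][NH3+:7].COc1cccc([C:5](C(F)(F)F)=[O:1])c1>>[BH2:6][NH2:7].COc1cccc([C@@H:5](C(F)(F)F)[OH:1])c1`

Taken from left to right as drawn, the one reaction is a transfer of two hydrogens from an amine borane to a carbonyl group and so is the other.

One group differs between the two structures: the ethyl member has an ethyl group on C5, and the 3-methoxyphenyl member has a 3-methoxyphenyl ring there. The left-hand side of each reaction holds the same amine borane and a ketone. In the amine borane, H6 sits on B6 and H7 sits on N7, and the drawing gives B6 a formal negative charge and N7 a formal positive one. In the ketone, C5 is the carbonyl carbon, doubly bonded to O1, and it carries a trifluoromethyl group beside the group that varies. The right-hand side of each reaction holds a boron-nitrogen molecule with two hydrogens on B6, two on N7 and no formal charges, and a secondary alcohol. For both members, two bonds form, H7-O1 and H6-C5, and two break, H7-N7 and B6-H6. C5-O1 drops to a single bond. The group that varies is bonded directly to C5 on both sides of the reaction, so it sits on an atom whose bonds change. The ethyl group is attached there through its methylene carbon and the ring through one ring carbon. The methoxy group stands on the ring, with one ring carbon between its own ring carbon and the one bonded to C5.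

The four reaction energies are electronic energies, computed at B3LYP-D3(BJ)/def2-SVP; for both members the reaction energy is taken between the separate, relaxed molecules of the two sides, right-hand side less left-hand side; reactants and products keep their gas-phase structures, and the solvent model is applied to these in a single-point calculation; two reaction energies within 1.0 kcal/mol of each other are too close to call; otherwise the more negative one is named as the lower. In the gas phase, -26.4 kcal/mol is computed as the reaction energy of the ethyl member, -23.2 kcal/mol as that of the 3-methoxyphenyl member: the ethyl member is lower in reaction energy by 3.2 kcal/mol. In a conductor-like polarizable continuum model of acetonitrile the ethyl member shows a reaction energy of -16.1 kcal/mol, the 3-methoxyphenyl member one of -14.1 kcal/mol: a difference of 2.0 kcal/mol, and the ethyl member lies lower. The 3-methoxyphenyl member's reaction energy less the ethyl member's equals the energy of an exchange on paper, in which the 3-methoxyphenyl member's reaction runs forwards and the ethyl member's backwards. From the gas phase to the conductor-like model of acetonitrile, +10.3 kcal/mol is the shift of the ethyl member's reaction energy and +9.1 kcal/mol that of the 3-methoxyphenyl member's: the difference goes from +3.2 kcal/mol to +2.0 kcal/mol, a change of 1.2 kcal/mol. From 249 reactions of this class 271 pairs were formed and counted: one reaction energy shifts by 10.4 kcal/mol and a pair's difference by 0.6 kcal/mol (median sizes); in eight pairs out of ten the difference changes by 1.3 kcal/mol at most; a lower member can be named in the gas phase in 198 pairs: in the conductor-like model of acetonitrile the same member is lower in 183, the other in 1, and the call is too close in 14; this pair is part of that count. For one more pair from the class, carry the difference in the gas phase over unchanged; eight times out of ten the difference in the conductor-like model of acetonitrile lies within 1.3 kcal/mol of that; in 183 of the 198 ranked pairs the lower member stays the same; one reaction energy alone shifts by 10.4 kcal/mol in the median, at least double the 0.6 kcal/mol of a difference; agreement between the two settings is counted; the accuracy of the continuum model is a separate matter. In this pair the difference changes by 1.2 kcal/mol, within the rule's 1.3 kcal/mol; the ethyl member stays the lower member, in the gas phase and in the conductor-like model of acetonitrile.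

How often such an estimate holds was counted on some computed cases of the class; for further cases it may hold less often.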